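Which bonds have to be made and which broken in `CC[C:2](=[O:7])/[C:6](C(F)(F)F)=[C:5](/C)[O:3][C:8](C)=O>>CC/[C:2]([O:7][C:8](C)=O)=[C:6](\C(F)(F)F)[C:5](C)=[O:3]`?

The step drawn here, read from left to right, is a 1,5-shift of an acyl group between the two oxygens of an enol ester of a 1,3-dicarbonyl compound.

O7-C8 forms and O3-C8 breaks. These are the two bonds made and broken, and both end at C8, the carbonyl carbon of the acetyl group.

What does the reactant carry at the reacting atoms? Its reacting atoms lie along a chain of five, O3, C5, C6, C2 and O7, and C8 stands on O3. C2 is a ketone carbon: it bears an ethyl group and a double bond to O7, and a single bond joins it to C6. C6 bears a trifluoromethyl group and a double bond to C5. C5 bears a methyl group and O3. As drawn, C2 and O3 stand on the same side of the C6-C5 double bond.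

What stays the same at C8? C8 keeps its methyl group and its unlabelled carbonyl oxygen on both sides of the arrow.

Which other bonds of the chain change? C2-C6 rises to a double bond, and C6-C5 drops to a single bond. C5-O3 rises to a double bond, and O7-C2 drops to a single bond.

What is new in the product? The product `CC/[C:2]([O:7][C:8](C)=O)=[C:6](/[C:5](C)=[O:3])C(F)(F)F` is the isomeric enol ester. Its ketone now lies at C5, beside the methyl group, and O7 on C2 carries the acetyl group, with the ethyl group on the same carbon. As drawn, O7 and C5 stand on the same side of the C2-C6 double bond.

Both barriers count from the reactant at its lowest located minimum, at B3LYP-D3(BJ)/def2-SVP in the gas phase, with geometries and harmonic frequencies of that level; in this class one molecule passes through the saddle point. Zero-point energy is what a molecule's vibrations keep at absolute zero; a barrier takes in its change from starting point to saddle point. In electronic energy 10.1 kcal/mol, with zero-point energy 9.8 kcal/mol: this reaction's correction comes to -0.3 kcal/mol. Over 213 counted reactions of the class: a median of -0.5 kcal/mol, -0.9 kcal/mol to -0.3 kcal/mol for four in five. Among these reactions a correction of -0.5 kcal/mol brought the electronic barrier to the one with zero-point energy, within a margin of 0.4 kcal/mol, in at least four cases in five. For this reaction the median correction gives 9.6 kcal/mol, the computed barrier 9.8 kcal/mol: a gap of 0.2 kcal/mol, inside the margin.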